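Bonds that change in `C1CCC([C@@H:1]2[N:2]=[CH:3][CH2:6]2)C1>>C1CCC(/[CH:1]=[N:2]/[CH:3]=[CH2:6])C1`: C6-C1 breaks, C6-C3 rises to a double bond, N2-C1 rises to a double bond, and C3-N2 drops to a single bond. C6-C1 is the one bond that breaks, and no bond forms between atoms that were apart. Reading the left side: C1, N2, C3 and C6 make a four-membered ring, N2 is double-bonded to C3, C6 is the methylene carbon between C3 and C1, and the cyclopentyl group stands on C1. Reading the right side: the same four atoms make an open chain, C6 is a methylene end, and the cyclopentyl group is still on C1. The step drawn here, read from left to right, is a four-electron ring opening of a 1-azetine.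

The saddle point and the minima on both sides were optimised at B3LYP-D3(BJ)/def2-SVP, and each of the other levels in these notes is a single point on those structures. Questions for later me: how high is the barrier to this ring opening, what is the reaction energy, and how far do the two numbers differ from level to level?

Start at home. The level is B3LYP-D3(BJ)/def2-SVP in the gas phase and the energies are given in electronic energy, unless something else is named; a barrier is counted from the reactant at its lowest located minimum. The calculation gives a barrier of 31.3 kcal/mol in electronic energy above the reactant at its lowest located minimum at B3LYP-D3(BJ)/def2-SVP in the gas phase. Beside it stands a -10.9 kcal/mol reaction energy in electronic energy between the separate, relaxed molecules of the two sides at B3LYP-D3(BJ)/def2-SVP in the gas phase.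

Now the levels that share the basis set of the geometry. Take the dispersion term off and keep everything else: what happens to the two numbers? That level yields a barrier of 32.1 kcal/mol in electronic energy above the reactant at its lowest located minimum at B3LYP/def2-SVP//B3LYP-D3(BJ)/def2-SVP in the gas phase. Its partner here is a -11.8 kcal/mol reaction energy in electronic energy between the separate, relaxed molecules of the two sides at B3LYP/def2-SVP//B3LYP-D3(BJ)/def2-SVP in the gas phase. At B3LYP-D3(BJ)/def2-SVP, in electronic energy, the D3(BJ) dispersion term moves the barrier, counted from the reactant at its lowest located minimum, by 0.8 kcal/mol, which counts as about the same.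

Same basis set, another functional: what comes out? This time there is a barrier of 36.0 kcal/mol in electronic energy above the reactant at its lowest located minimum at ωB97X-D/def2-SVP//B3LYP-D3(BJ)/def2-SVP in the gas phase. Next to that goes a -4.6 kcal/mol reaction energy in electronic energy between the separate, relaxed molecules of the two sides at ωB97X-D/def2-SVP//B3LYP-D3(BJ)/def2-SVP in the gas phase. In electronic energy in the gas phase, the change from B3LYP-D3(BJ)/def2-SVP to ωB97X-D/def2-SVP//B3LYP-D3(BJ)/def2-SVP raises the barrier, counted from the reactant at its lowest located minimum, by 4.7 kcal/mol.

Two levels remain, and both use the other basis set. What do they give for the same structures? The first entry is a barrier of 33.8 kcal/mol in electronic energy above the reactant at its lowest located minimum at M06-2X/def2-TZVP//B3LYP-D3(BJ)/def2-SVP in the gas phase. With it goes a -7.4 kcal/mol reaction energy in electronic energy between the separate, relaxed molecules of the two sides at M06-2X/def2-TZVP//B3LYP-D3(BJ)/def2-SVP in the gas phase. In electronic energy in the gas phase, the change from B3LYP-D3(BJ)/def2-SVP to M06-2X/def2-TZVP//B3LYP-D3(BJ)/def2-SVP raises the barrier, counted from the reactant at its lowest located minimum, by 2.5 kcal/mol.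

Last entry in these notes: a barrier of 34.1 kcal/mol in electronic energy above the reactant at its lowest located minimum at ωB97M-V/def2-TZVP//B3LYP-D3(BJ)/def2-SVP in the gas phase. Alongside comes a -5.7 kcal/mol reaction energy in electronic energy between the separate, relaxed molecules of the two sides at ωB97M-V/def2-TZVP//B3LYP-D3(BJ)/def2-SVP in the gas phase. In electronic energy in the gas phase, the change from B3LYP-D3(BJ)/def2-SVP to ωB97M-V/def2-TZVP//B3LYP-D3(BJ)/def2-SVP raises the barrier, counted from the reactant at its lowest located minimum, by 2.8 kcal/mol.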